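What the forecaster had before it was a pair of drawn structures, the list of bonds that change, the method and the medium. It had no energy, no optimised geometry and no electronic quantity of any kind. The reaction as drawn is `C[N:1](C)C.C[CH:2](C)[Br:6]>>C[N+:1](C)(C)[CH:2](C)C.[Br-:6]`. A neutral amine with three methyl groups on N1 meets an alkyl bromide in which C2 carries two methyl groups, one hydrogen and Br6. The products are a cation with four carbon substituents on nitrogen and a separate bromide anion. In the course of this step N1-C2 forms and C2-Br6 breaks. For what comes below, partner A is `C[N:1](C)C`, which bears N1, and partner B is `C[CH:2](C)[Br:6]`, which bears C2 and Br6.

From these structures the forecaster reasoned toward a barrier. It reasoned that the two methyl groups on C2 would hamper the approach of the nitrogen lone pair. The forecaster thought that the three methyl groups on N1 would make the amine a decent nucleophile of some size, and it expected the quaternisation to be sluggish. Bromide, in the forecaster's view, was a good leaving group that should keep the barrier from becoming prohibitive.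

On geometry, the forecaster pictured a displacement in which both changing bonds would be elongated at the saddle point. It expected the breaking bond to be stretched beyond its reactant length, and it expected the forming bond to stand well beyond its product length. The forecaster argued that bond formation would be advanced while the leaving group would not yet have departed. It also thought that the ion pair would be only weakly preferred over the reactants apart from the help of the medium. The forecaster concluded that the transition state would be central.

The calculation can be taken in the same sequence, geometry ahead of energy. On the nitrogen side, the optimised saddle point has N1-C2 at 2.48 Å at the transition state, against N1-C2 at 1.56 Å at the product end of the path. The blind forecast of 2.10 Å for N1-C2 at the transition state came out 0.38 Å too short. On the bromine side, the path begins with C2-Br6 at 2.03 Å at the reactant end of the path and reaches C2-Br6 at 2.58 Å at the transition state. For this second length, the forecast of 2.50 Å for C2-Br6 came out 0.08 Å too short, which counts as a hit.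

Lengths alone leave open how much bonding is present, and an electronic measure is needed. Throughout, charges are IAO charges and bond orders are Wiberg bond orders in the IAO basis, at B3LYP-D3(BJ)/ma-def2-SVP (no p functions on hydrogen). By this measure the saddle point carries an N1-C2 bond order of 0.21 at the transition state and a C2-Br6 bond order of 0.42. Expressed as progress, N1-C2 stands at 23% of its change in bond order, while C2-Br6 stands at 54% of its change in bond order. Bond formation is thus less advanced than the forecaster expected, and it lags behind the breaking of C2-Br6. The charge on the leaving group is -0.20 e on Br6 at the reactant end of the path and -0.66 e on Br6 at the transition state. A single index of how evenly the two bonds change is also available, a synchronicity of 0.61 at the transition state. The mean is the quantity that speaks to the position of the saddle point along the path: on average the two forming and breaking bonds stand at 39% of their change in bond order at the transition state. As to that position, the blind forecast that the transition state would be central does not hold: this is an early transition state.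

The cost of reaching this geometry can be divided between the two molecules, which calls for a convention: energies are given in free energy (low modes after Grimme, 1 M) at ωB97M-V/def2-TZVP//B3LYP-D3(BJ)/ma-def2-SVP (no p functions on hydrogen) in a conductor-like polarizable continuum model of acetonitrile, unless something else is named, and a barrier is counted from the complex of the two partners; the geometries were optimised in that medium too. In that division, the electronic distortion energy of partner B at B3LYP-D3(BJ)/ma-def2-SVP (no p functions on hydrogen) in a conductor-like polarizable continuum model of acetonitrile, 17.1 kcal/mol, is larger than that of partner A, 0.1 kcal/mol. Set against these costs is an electronic interaction energy of -10.6 kcal/mol between the two distorted partners at the transition state at B3LYP-D3(BJ)/ma-def2-SVP (no p functions on hydrogen) in a conductor-like polarizable continuum model of acetonitrile. What remains is the height of the saddle point itself, for which the computed path yields a barrier of 16.7 kcal/mol in free energy (low modes after Grimme, 1 M) above the complex of the two partners at ωB97M-V/def2-TZVP//B3LYP-D3(BJ)/ma-def2-SVP (no p functions on hydrogen) in a conductor-like polarizable continuum model of acetonitrile. The blind forecast of 25.0 kcal/mol for the barrier in free energy (low modes after Grimme, 1 M) above the complex of the two partners at ωB97M-V/def2-TZVP//B3LYP-D3(BJ)/ma-def2-SVP (no p functions on hydrogen) in a conductor-like polarizable continuum model of acetonitrile came out 8.3 kcal/mol too high.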